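I start with what is drawn. The methoxy member is `CO/[CH:3]=[CH:8]\[CH:6]=[CH2:5].[CH2:2]=[CH2:7]>>CO[C@H:3]1[CH:8]=[CH:6][CH2:5][CH2:2][CH2:7]1`. The diene carries its methoxy group on C3, a terminal carbon. Ethylene, `[CH2:2]=[CH2:7]`, carries nothing at all. C3-C7 forms. C5-C2 forms as well, at the other terminal carbon of the diene. Inside the diene, C6-C8 rises to a double bond, while C3-C8 and C5-C6 drop to single bonds, as does C2-C7 in ethylene. The product holds a ring of six atoms. The chloro member starts from `[CH2:5]=[CH:6]/[CH:8]=[CH:3]\Cl`, with chlorine on C3 in place of the methoxy group. I note the spot: the change stands directly on an atom that gains a bond. Nothing else differs between the two drawings.

Before any number, I recall how a forecaster reasoned from these structures. The forecaster reasoned that ethylene would bring no polarization of its own. It reasoned that the barrier would hang on how readily the diene gave up electron density. The forecaster thought the methoxy oxygen would donate strongly into the diene and ease bond formation. It reasoned that chlorine would donate far more weakly and give small net help. The forecaster expected the unactivated partner to blunt part of the gain. It expected the methoxy diene to have the lower barrier and guessed a value for the gap.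

Now I need energies. The setting, unless another is named: electronic energy, ωB97M-V/def2-TZVP//B3LYP-D3(BJ)/def2-SVP, the gas phase, with a barrier measured from the separated molecules. On the ordering of the two members: the blind forecast that the methoxy member would have the lower barrier holds: the barrier in electronic energy above the separated molecules at ωB97M-V/def2-TZVP//B3LYP-D3(BJ)/def2-SVP in the gas phase for the methoxy member, 25.8 kcal/mol, is lower than that for the chloro member, 27.1 kcal/mol. The barrier in electronic energy above the separated molecules at ωB97M-V/def2-TZVP//B3LYP-D3(BJ)/def2-SVP in the gas phase of the chloro member lies 1.3 kcal/mol above that of the methoxy member. The blind forecast of 2.0 kcal/mol for the gap by which the methoxy member would lie below the other, both barriers taken in electronic energy above the separated molecules at ωB97M-V/def2-TZVP//B3LYP-D3(BJ)/def2-SVP in the gas phase, came out 0.7 kcal/mol too large, which counts as a hit.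

Next I go to the transition states, where the reacting atoms form a ring of six atoms. By bond order is meant the Wiberg bond order in the IAO basis, by charge the IAO charge, at B3LYP-D3(BJ)/def2-SVP. The group stands on C3. The bond to ask about is C3-C7, and I set it beside C5-C2. I take the methoxy member: C5-C2 and C3-C7 are about equally far along at the transition state of the methoxy member. Then the chloro member: at the transition state of the chloro member, C3-C7 and C5-C2 are about equally far along. Where on the path do the two saddle points stand? The transition state is early in both members. The two members are about the same in the mean share of their change in bond order that the two forming bonds have made, the charge on C5, the charge on C2 and the synchronicity, all at the transition state.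

I turn to the two ends of C3-C7. On the carbon that bears the group, the charge on C3 at the transition state of the methoxy member, 0.08 e, is more positive than that at the transition state of the chloro member, -0.13 e. At its ethylene end, the charge on C7 at the transition state of the chloro member, -0.27 e, is more positive than that at the transition state of the methoxy member, -0.30 e.

Where does the step end? The reaction energy in electronic energy between the separate, relaxed molecules of the two sides at ωB97M-V/def2-TZVP//B3LYP-D3(BJ)/def2-SVP in the gas phase for the methoxy member, -44.8 kcal/mol, is higher than that for the chloro member, -49.3 kcal/mol.

One more look at the pair of barriers. The barrier in electronic energy above the separated molecules at B3LYP-D3(BJ)/def2-SVP in the gas phase for the methoxy member, 19.7 kcal/mol, and that for the chloro member, 20.6 kcal/mol, are about the same.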